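What sits on the reacting atoms of `[CH2:4]=[CH:6][CH2:3][O:8][C:7](=[CH2:2])CCC`? A propyl group stands on C7, and C7 also carries the ether oxygen O8 and a double bond to the methylene end C2. Beyond O8 comes the methylene carbon C3, then C6 with a single hydrogen, then the methylene end C4. Neither C2 nor C4 bears any group, and the propyl group is the one substituent on the chain of six atoms from C2 to C4.

What has to change? The labelled reaction is `CCC[C:7]([O:8][CH2:3][CH:6]=[CH2:4])=[CH2:2]>>CCC[C:7](=[O:8])[CH2:2][CH2:4][CH:6]=[CH2:3]`. C2-C4 forms and O8-C3 breaks. C7-O8 rises to a double bond, C3-C6 rises to a double bond, C2-C7 drops to a single bond and C6-C4 drops to a single bond. The product is `[CH2:3]=[CH:6][CH2:4][CH2:2][C:7](=[O:8])CCC`, with a carbonyl group at C7 and a terminal alkene.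

Where, then, is the fork, if both paths make and break the same bonds? The paths go by different names. At the transition state the reacting atoms form a ring of six atoms, a chair on one path and a boat on the other.

What could be said from the structures in advance? The forecaster pictured the two allylic fragments lying staggered in the chair and eclipsed in the boat. It reasoned that no substituent on C2 or C4 would push the system toward the boat. It thought that the propyl group on C7 would change little in either geometry. The forecaster argued that the chair would avoid the eclipsing and the poor overlap across the ring that the boat would suffer. The forecaster expected that the chair path would have the lower barrier. The forecaster guessed a definite figure for the gap between the two barriers.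

Unless something else is named, an energy here is an electronic energy at ωB97M-V/def2-TZVP on geometries from B3LYP-D3(BJ)/def2-SVP in the gas phase, and a barrier is counted from the reactant at its lowest located minimum. On the order of the two barriers, the blind forecast that the chair path would have the lower barrier holds: the barrier in electronic energy above the reactant at its lowest located minimum at ωB97M-V/def2-TZVP//B3LYP-D3(BJ)/def2-SVP in the gas phase on the chair path, 32.1 kcal/mol, is lower than that on the boat path, 36.0 kcal/mol. The blind forecast of 5.0 kcal/mol for the gap by which the chair path would lie below the other, both barriers taken in electronic energy above the reactant at its lowest located minimum at ωB97M-V/def2-TZVP//B3LYP-D3(BJ)/def2-SVP in the gas phase, came out 1.1 kcal/mol too large, which counts as a hit.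

How far apart do the two barriers stand? The barrier in electronic energy above the reactant at its lowest located minimum at ωB97M-V/def2-TZVP//B3LYP-D3(BJ)/def2-SVP in the gas phase of the chair path lies 3.9 kcal/mol below that of the boat path. The chair path is favoured over the boat path, of the paths computed.

Do the two paths end at different energies? Both lead to `C=CCCC(=O)CCC`, and the reaction energy in electronic energy between the separate, relaxed molecules of the two sides at ωB97M-V/def2-TZVP//B3LYP-D3(BJ)/def2-SVP in the gas phase on the boat path, -20.3 kcal/mol, and that on the chair path, -20.3 kcal/mol, are about the same.

Next come the transition states themselves. Where on the path does each one stand? The transition state is central in both paths. The terms for what comes next need fixing: by bond order is meant the Wiberg bond order in the IAO basis, by charge the IAO charge, at B3LYP-D3(BJ)/def2-SVP. Which has moved further, the forming C2-C4 or the breaking O8-C3? O8-C3 is further along than C2-C4 at the chair transition state, and O8-C3 is further along than C2-C4 at the boat transition state. Do bond orders or charges separate the two paths? The two paths are about the same in the share of its change in bond order that C2-C4 has made, the share of its change in bond order that O8-C3 has made, the charge on C2, the charge on O8, the charge on C3 and the charge on C4, all at the transition state.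

Does a second level of theory give the same order? The barrier in electronic energy above the reactant at its lowest located minimum at B3LYP-D3(BJ)/def2-SVP in the gas phase on the boat path, 30.0 kcal/mol, is higher than that on the chair path, 27.0 kcal/mol.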